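The frontier orbital energies of the two molecules in `CC(C)(F)[C:6]#[CH:4].C1CO[BH:7]O1>>CC(C)(F)[C:6](=[CH2:4])[B:7]1OCCO1` are the place to begin. Partner A is `[CH:4]#[C:6]C(C)(C)F`, which bears C4 and C6, and partner B is `[BH:7]1OCCO1`, which bears B7 and H7. The calculation places the HOMO of partner A at -7.7 eV at B3LYP-D3(BJ)/def2-SVP and the LUMO of partner A at 0.5 eV at B3LYP-D3(BJ)/def2-SVP. Beside these stand the HOMO of partner B at -7.8 eV at B3LYP-D3(BJ)/def2-SVP and the LUMO of partner B at 0.8 eV at B3LYP-D3(BJ)/def2-SVP. Which pairing of a filled orbital with an empty one has the narrower gap? The gap from the HOMO of partner B to the LUMO of partner A at B3LYP-D3(BJ)/def2-SVP, 8.2 eV, is smaller than the gap from the HOMO of partner A to the LUMO of partner B at B3LYP-D3(BJ)/def2-SVP, 8.5 eV.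

As drawn, from left to right, this step is a hydroboration of an alkyne by a free monomeric borane, boron and hydrogen adding to one side over four centres.

The drawn structures fix what has to change. Two bonds form, C6-B7 and C4-H7, and B7-H7 breaks, while C6-C4 drops from a triple bond to a double bond. C4 bears one hydrogen. C6 is joined to a carbon carrying fluorine and two methyl groups. Partner B is a five-membered ring of boron, two oxygens and two carbons. How long are the three reacting bonds at the saddle point, how far has each one come, and does electron density move between the partners?

By bond order is meant the Wiberg bond order in the IAO basis, by charge the IAO charge, at B3LYP-D3(BJ)/def2-SVP. The optimised saddle point, with a single imaginary frequency of 586i cm-1, shows lengths of 1.80 Å for C6-B7 and 1.73 Å for C4-H7 and 1.26 Å for B7-H7 at the transition state. Which of the two new bonds has come further? At the transition state, C4-H7 is less advanced than C6-B7; the bond order of C4-H7 at the transition state, 0.15, is smaller than that of C6-B7, 0.50. Which motion dominates the imaginary mode? C4-H7 makes up 78% of the stretching of the three forming and breaking bonds in the imaginary mode. Where does this structure lie between reactant and product? The three forming and breaking bonds have made 32% of their change in bond order on average at the transition state, and this is an early transition state. Along the path the bonds change in one stage.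

Now the charges at the alkyne's hydrogen-bearing end and at the atom that meets its inner carbon. The terminal carbon runs from -0.21 e on C4 at the reactant end of the path to -0.06 e on C4 at the transition state. Boron runs from 0.36 e on B7 at the reactant end of the path to 0.33 e on B7 at the transition state.

How high is the barrier? Energies are given in electronic energy at PBE0-D3(BJ)/def2-SVP//B3LYP-D3(BJ)/def2-SVP in the gas phase and a barrier is counted from the complex of the two partners, unless something else is named. The climb comes out as a barrier of 26.8 kcal/mol at PBE0-D3(BJ)/def2-SVP//B3LYP-D3(BJ)/def2-SVP in the gas phase, in electronic energy, above the complex of the two partners. What does it cost to bend each partner into its saddle-point shape? The electronic distortion energy of partner B at B3LYP-D3(BJ)/def2-SVP in the gas phase, 29.4 kcal/mol, is larger than that of partner A, 7.4 kcal/mol. The 7.4 kcal/mol of electronic energy to distort partner A, the 29.4 kcal/mol of electronic energy to distort partner B and the electronic interaction energy of -8.2 kcal/mol between them add up to the barrier of 28.6 kcal/mol in electronic energy above the separated molecules at B3LYP-D3(BJ)/def2-SVP in the gas phase. Where does the step end? The path closes with a reaction energy of -57.0 kcal/mol at PBE0-D3(BJ)/def2-SVP//B3LYP-D3(BJ)/def2-SVP in the gas phase, in electronic energy, between the minima at the two ends of the path. With the geometries unchanged, a better level, ωB97M-V/def2-TZVP, gives this step a barrier of 31.6 kcal/mol above the separated molecules and a reaction energy of -49.4 kcal/mol.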